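What happens, bond by bond, in the step `C[Si](C)(C)C[C:5]#[N+:8][CH-:7]/[CH:2]=[CH:3]/C>>C[Si](C)(C)C[C:5]1=[N:8][CH:7]=[CH:2][C@H:3]1C`, and how high is its barrier?

C5-C3 is the one bond that has to form, and no bond has to break outright. C7-C2 rises to a double bond, C2-C3 drops to a single bond and C5-N8 drops from a triple to a double bond, as the two drawings show. As drawn, from left to right, this step is a 1,5-electrocyclisation of a C-vinyl nitrile ylide. The reactant as drawn puts a positive formal charge on N8 and a negative one on C7. C5 carries the trimethylsilylmethyl group, C3 carries a methyl group, and C7 and C2 each carry one hydrogen. The new bond therefore joins two carbons that each bear a substituent. The product holds a five-membered ring with one nitrogen atom in it. Four questions stay open. How long is C5-C3 at the saddle point? How far has it come there? What has happened meanwhile on the atoms between its two ends? Does charge shift between C5 and C3?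

The saddle point of this step has a single imaginary frequency of 280i cm-1. Its optimised structure has C5-C3 measuring 2.43 Å at the transition state, to be set beside C5-C3 measuring 1.52 Å at the product end of the path. For the next questions, by bond order is meant the Wiberg bond order in the IAO basis, by charge the IAO charge, at B3LYP-D3(BJ)/def2-SVP. How far has the new bond come? The saddle point carries a C5-C3 bond order of 0.31 at the transition state, and C5-C3 has made 25% of its change in bond order. The transition state is early. And the bonds around the closing ring? The same structure shows a C7-C2 bond order of 1.36 at the transition state, a C2-C3 bond order of 1.53 and a C7-N8 bond order of 1.38. What of the charges at the two ends of the new bond? The calculation has -0.04 e on C5 at the reactant end of the path, then 0.03 e on C5 at the transition state. Next to these come -0.14 e on C3 at the reactant end of the path and -0.15 e on C3 at the transition state.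

Now the energies, and with them the shape of the path. The path has a single stage. For all that comes now, the setting, unless another is named: electronic energy, ωB97M-V/def2-TZVP//B3LYP-D3(BJ)/def2-SVP, the gas phase, with a barrier measured from the minimum at the reactant end of the path. How high is the climb to the saddle point? The calculation gives a barrier that comes to 8.6 kcal/mol above the minimum at the reactant end of the path, in electronic energy at ωB97M-V/def2-TZVP//B3LYP-D3(BJ)/def2-SVP in the gas phase. Where does the step end? It ends at the ring, with a reaction energy of -47.1 kcal/mol between the minima at the two ends of the path, in electronic energy at ωB97M-V/def2-TZVP//B3LYP-D3(BJ)/def2-SVP in the gas phase.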